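Which bonds have to be made and broken between the labelled atoms of `CC[N+:4](=[CH2:9])[O-:8].CCC[C:3](C)=[CH2:1]>>CCC[C@:3]1(C)[CH2:9][N:4](CC)[O:8][CH2:1]1`? The step drawn here, read from left to right, is a 1,3-dipolar cycloaddition of a nitrone to an alkene. You have two bonds to make, C9-C3 and O8-C1. Who are the partners? The nitrone is `[CH2:9]=[N+:4]([O-:8])CC`: N4 carries an ethyl group and the formal positive charge, O8 carries the formal negative charge, and C9 is a methylene end, double-bonded to N4. The alkene is `[CH2:1]=[C:3](C)CCC`: C1 is its methylene end, and C3 carries a methyl group and a propyl group. What gives way to the new bonds? C9-N4 drops to a single bond, and C3-C1 drops to a single bond. And what do you get? The product is `CCC[C@@:3]1(C)[CH2:1][O:8][N:4](CC)[CH2:9]1`, a ring of five atoms with its oxygen O8 bonded to N4, and the formal charges are gone. C3 ends up with four carbon neighbours, namely the methyl carbon, the first carbon of the propyl group, C9 and C1, and it is drawn with a defined configuration. The level is B3LYP-D3(BJ)/def2-SVP throughout, and the kind of energy is electronic; the structures are the gas-phase ones throughout, and a solvent model is laid on them in single-point calculations; the zero of every barrier is the separated molecules. This step's barrier stands at 11.5 kcal/mol in the gas phase and at 14.3 kcal/mol in a conductor-like polarizable continuum model of acetonitrile, a shift of +2.8 kcal/mol with the change of medium. Among the steps counted for the class, 489 in all, the median shift of the barrier is +3.0 kcal/mol; eight of ten lie between +1.6 kcal/mol and +4.4 kcal/mol; this step is one of the counted; it lies within that span. Turning to a further step of this class, the barrier in the gas phase plus 3.0 kcal/mol serves as the estimate of the one in the conductor-like model of acetonitrile; the margin that goes with the estimate is 1.4 kcal/mol (so far does the span reach from its median); the margin tells how well the one medium's barrier can stand in for the other's, nothing on the continuum model's accuracy. Carried out on this step, the rule gives 11.5 kcal/mol plus 3.0 kcal/mol, that is 14.5 kcal/mol, while the conductor-like model of acetonitrile gives 14.3 kcal/mol, so that 0.2 kcal/mol lies between the two, inside the margin; without the 3.0 kcal/mol of the rule the gap is 2.8 kcal/mol.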